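Two bonds have to be made in `C[C:4](C)=[N+:7]=[N-:2].C[C:5]#[C:1]c1ccccn1>>C[C:4]1(C)[N:7]=[N:2][C:5](C)=[C:1]1c1ccccn1`: C4-C1 and N2-C5. Let us read the atoms off the board. C4 is the carbon carrying the two methyl groups, bonded to N7, and N2 is the terminal nitrogen. C5 bears a methyl group, C1 bears the pyridine ring, and the two are joined by the triple bond. C4-N7 drops to a single bond, C1-C5 drops to a double bond, and the new bonds close C4, N7, N2, C5 and C1 into a five-membered ring in the product.

The step drawn here, read from left to right, is a 1,3-dipolar cycloaddition of a diazo compound to an alkyne.

We have the saddle point and the minima on both sides, optimised at B3LYP-D3(BJ)/def2-SVP, and every other level here is a single point on those structures. Two questions stand on the board. How high is the barrier at each level, and how far apart do the levels put it? And what does each level say about the energy of the whole step?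

Unless something else is named, barriers are counted from the separated molecules and given in electronic energy, in the gas phase, at B3LYP-D3(BJ)/def2-SVP. We begin with the level of the structures themselves, and the calculation gives a 7.4 kcal/mol barrier at B3LYP-D3(BJ)/def2-SVP in the gas phase, in electronic energy, above the separated molecules. We now keep these structures and take the other levels one at a time. The first entry on the board is a 15.9 kcal/mol barrier at B3LYP/6-31G(d)//B3LYP-D3(BJ)/def2-SVP in the gas phase, in electronic energy, above the separated molecules. Beside it we write a 16.8 kcal/mol barrier at B3LYP/def2-SVP//B3LYP-D3(BJ)/def2-SVP in the gas phase, in electronic energy, above the separated molecules. The third entry is a 10.7 kcal/mol barrier at B3LYP-D3(BJ)/def2-TZVP//B3LYP-D3(BJ)/def2-SVP in the gas phase, in electronic energy, above the separated molecules. Then comes an 11.0 kcal/mol barrier at M06-2X/6-311+G(d,p)//B3LYP-D3(BJ)/def2-SVP in the gas phase, in electronic energy, above the separated molecules. The final entry is a 10.7 kcal/mol barrier at ωB97X-D/def2-SVP//B3LYP-D3(BJ)/def2-SVP in the gas phase, in electronic energy, above the separated molecules.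

Now the other end of the step, the product against the two reactants, in the same order. We start from a -59.0 kcal/mol reaction energy at B3LYP-D3(BJ)/def2-SVP in the gas phase, in electronic energy, between the separate, relaxed molecules of the two sides. The first single point yields a -51.5 kcal/mol reaction energy at B3LYP/6-31G(d)//B3LYP-D3(BJ)/def2-SVP in the gas phase, in electronic energy, between the separate, relaxed molecules of the two sides. Beside it stands a -48.5 kcal/mol reaction energy at B3LYP/def2-SVP//B3LYP-D3(BJ)/def2-SVP in the gas phase, in electronic energy, between the separate, relaxed molecules of the two sides. The third entry is a -53.2 kcal/mol reaction energy at B3LYP-D3(BJ)/def2-TZVP//B3LYP-D3(BJ)/def2-SVP in the gas phase, in electronic energy, between the separate, relaxed molecules of the two sides. Then we have a -59.8 kcal/mol reaction energy at M06-2X/6-311+G(d,p)//B3LYP-D3(BJ)/def2-SVP in the gas phase, in electronic energy, between the separate, relaxed molecules of the two sides. The column closes with a -64.7 kcal/mol reaction energy at ωB97X-D/def2-SVP//B3LYP-D3(BJ)/def2-SVP in the gas phase, in electronic energy, between the separate, relaxed molecules of the two sides.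

Let us return to the barriers and set each one against the level of the structures. Set against B3LYP-D3(BJ)/def2-SVP, B3LYP/6-31G(d)//B3LYP-D3(BJ)/def2-SVP raises the barrier, counted from the separated molecules, by 8.5 kcal/mol; both barriers are in electronic energy in the gas phase. For the dispersion term as a piece of its own, at B3LYP-D3(BJ)/def2-SVP, in electronic energy, the D3(BJ) dispersion term lowers the barrier, counted from the separated molecules, by 9.4 kcal/mol. Going on down the board, set against B3LYP-D3(BJ)/def2-SVP, B3LYP-D3(BJ)/def2-TZVP//B3LYP-D3(BJ)/def2-SVP raises the barrier, counted from the separated molecules, by 3.3 kcal/mol; both barriers are in electronic energy in the gas phase. The next line is this: set against B3LYP-D3(BJ)/def2-SVP, M06-2X/6-311+G(d,p)//B3LYP-D3(BJ)/def2-SVP raises the barrier, counted from the separated molecules, by 3.6 kcal/mol; both barriers are in electronic energy in the gas phase. Finally, set against B3LYP-D3(BJ)/def2-SVP, ωB97X-D/def2-SVP//B3LYP-D3(BJ)/def2-SVP raises the barrier, counted from the separated molecules, by 3.3 kcal/mol; both barriers are in electronic energy in the gas phase.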